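Drawn as `[CH:4]#[N+:9][NH-:1].COc1ccc(S(=O)(=O)[C:2]#[N:8])cc1>>COc1ccc(S(=O)(=O)[c:2]2[nH:1][n:9][cH:4][n:8]2)cc1`, this change has two bonds to make, C4-N8 and N1-C2, and none drawn as breaking. One molecule is a chain of three heavy atoms: C4, which bears a hydrogen, is triple-bonded to N9, which carries a positive formal charge, and N9 is singly bonded to N1, which bears a hydrogen and a negative formal charge. The other molecule is a sulfone: its sulfur bears two oxygens, a benzene ring with a methoxy group para to the sulfur, and a cyano group whose carbon is C2 and whose nitrogen is N8. Neither end of the chain carries any group beside its hydrogen, whereas C2 is bonded directly to the sulfonyl sulfur, and the two oxygens and the benzene ring stand on that sulfur. Each of the triple bonds C4-N9 and N8-C2 drops to a double bond. The two new bonds close a five-membered ring of three nitrogens and two carbons. In it C2 bears the sulfonyl group, C4 and N1 each bear a hydrogen, N8 and N9 bear none, and no formal charge remains.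

A card (the numbers of one class's reactions, counted together) of this reaction's class rests on 55 reactions that we have computed ourselves; each is, as drawn, a 1,3-dipolar cycloaddition of a nitrile imine to a nitrile; they all pair a nitrile imine with a nitrile whose cyano group stands on a saturated carbon or an aromatic ring, a cyanoformate ester, a carbamoyl cyanide, a sulfonyl cyanide, or an N,N-disubstituted cyanamide. The setting: electronic energy, ωB97M-V/def2-TZVP//B3LYP-D3(BJ)/def2-SVP, the gas phase; a barrier is measured from the separated molecules. With 5.7 kcal/mol as their median, eight of ten of the card's barriers fall between 2.1 kcal/mol and 8.5 kcal/mol. With each member left out in turn, the median of the others misses its barrier by 2.3 kcal/mol on the mean and comes within two kcal/mol for 47% of them. The card's estimate for this reaction, made without it, comes to 5.8 kcal/mol. For this reaction the calculation gives a barrier of 3.5 kcal/mol. This barrier lies inside the span in which eight of ten of the card's barriers lie. At 2.3 kcal/mol too high, the estimate's miss is about as large as the card's mean error of 2.3 kcal/mol. At the saddle point, the card has C4-N8 between 1.96 Å and 2.38 Å in eight of ten reactions and estimates 2.11 Å; calculated: 2.40 Å; the card has N1-C2 between 2.14 Å and 2.70 Å in eight of ten reactions and estimates 2.34 Å; calculated: 2.08 Å. Which of the two forming bonds is the longer, the estimate has wrong: it says N1-C2, the calculation C4-N8.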